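The question is which bonds change in the step `C[C:4](=[O:3])[C:2](C)=[C:8]=N>>[H]/N=[C:8]1\[O:3][C:4](C)=[C:2]1C`, and where its barrier stands among the steps that share those changes. In the reactant `C[C:4](=[O:3])[C:2](C)=[C:8]=N`, a ketenimine, C2 carries a methyl group and is doubly bonded to C8, and C8 is doubly bonded in turn to a nitrogen that bears one hydrogen. Next to C2 stands C4, the carbonyl carbon of an acetyl group, which carries the second methyl group and is doubly bonded to O3. A carbon-oxygen bond forms, a carbon-carbon single bond becomes a double bond, a carbon-carbon double bond becomes a single bond and a carbon-oxygen double bond becomes a single bond: this step and the other members of its class, steps that start from one molecule, taken from a public data set and computed anew, share this pattern of bonds. The sorting looks at the changing bonds and at which of them share an atom, at nothing beyond in the molecule; the members hold up to 9 non-hydrogen atoms. O3 and C8 stand at the two ends of the chain O3, C4, C2, C8, and the new C8-O3 bond joins these ends. C2-C8 drops to a single bond, C4-C2 rises to a double bond and C4-O3 drops to a single bond. At the saddle point the reacting atoms form a ring of four atoms. The product `[H]/N=[C:8]1\[O:3][C:4](C)=[C:2]1C` holds a new four-membered ring of one oxygen and three carbons. In it O3 bears C4 and C8, and C8 bears O3, C2 and the imine nitrogen. Gas phase, electronic energies, barriers from the minimum at the reactant end of the path; the geometries come from B3LYP-D3(BJ)/def2-SVP. This step's barrier reads 21.9 kcal/mol at B3LYP/def2-SVP and 22.5 kcal/mol at B3LYP-D3(BJ)/def2-SVP, a move by +0.6 kcal/mol. Of its class 123 steps are computed alike: for them that move has a median of +0.3 kcal/mol, and eight of ten lie between -0.2 kcal/mol and +0.7 kcal/mol: this step lies inside that span. A small median move, +0.3 kcal/mol: the allowance is what to mind; for a next step computed alike expect the barrier at B3LYP-D3(BJ)/def2-SVP within 0.5 kcal/mol of its barrier at B3LYP/def2-SVP plus the class's median: the sum lay that near in eight of ten or more of the steps counted. If nothing is added, this step's barrier at B3LYP/def2-SVP is 0.6 kcal/mol off the one at B3LYP-D3(BJ)/def2-SVP; adding the median gives 22.2 kcal/mol and leaves 0.3 kcal/mol: within the allowance. The 123 steps counted include this step.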